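A: The forecaster could see the two drawn structures, `C=C1C[N:2](C)[CH2:3]O1` and `C=C1C[N@@H+](C)[CH-]O1`, the list of bonds that change, and the question. It could see no energy, no length and no charge from any calculation.

B: What do the drawings alone say?

A: The reactant is a five-membered ring that contains a nitrogen and an oxygen with one carbon, C3, between them. N2 carries a methyl group, and a methylidene group sits on the ring carbon next to the oxygen. C3-H3 breaks and N2-H3 forms. The product is drawn with a positive formal charge on N2 and a negative one on C3. The ring skeleton is drawn the same on both sides.

B: And the reacting atoms?

A: N2, C3 and H3 make a ring of three atoms at the transition state.

B: How did the forecaster get from there to a barrier?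

A: The forecaster reasoned that the hydrogen would have poor overlap at both ends while it crosses the carbon-nitrogen bond. It thought that the separated charges of the product would have nothing to screen them. The ring oxygen was expected to give the negative carbon no help. The forecaster judged the methylidene group to be a spectator. The barrier should then be that of an unassisted hydrogen migration to a neighbouring heteroatom.

B: And the look of the saddle point?

A: The forecaster assumed that the product would lie above the reactant in energy. It inferred that the transition state should look like the product. The breaking bond was expected to be stretched, and the forming bond was expected to be close to its final length.

B: Begin with the geometry, then. Where does H3 start and where does it end?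

A: The optimised structures have C3-H3 at 1.10 Å at the reactant end of the path, and N2-H3 at 1.02 Å at the product end of the path.

B: And between the two?

A: At the saddle point the calculation finds N2-H3 at 1.15 Å at the transition state. On that distance, the forecast of 1.30 Å for N2-H3 is 0.15 Å longer than the calculated value and counts as a hit.

B: The other bond to H3?

A: The same structure shows C3-H3 at 1.43 Å. The forecast of 1.45 Å for C3-H3 is 0.02 Å longer than the calculated value and counts as a hit.

B: How far have the bonds come in bond order?

A: A convention is needed here: the charges are IAO charges and the bond orders are of Wiberg's kind, in the IAO basis, at B3LYP-D3(BJ)/def2-SVP. On that scale N2-H3 stands at 60% of its change in bond order at the transition state, and C3-H3 stands at 64% of its change in bond order. The two forming and breaking bonds have made 62% of their change in bond order on average. As to where the saddle point stands on the path, the blind forecast that the transition state would be late holds: the saddle point is late.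

B: Does charge move onto C3?

A: The carbon goes from 0.07 e on C3 at the reactant end of the path to -0.23 e on C3 at the transition state.

B: Now the energies. Counted how?

A: The convention is this: unless something else is named, an energy here is an electronic energy at M06-2X/def2-TZVP on geometries from B3LYP-D3(BJ)/def2-SVP in the gas phase, and a barrier is counted from the minimum at the reactant end of the path. The product end gives a reaction energy in electronic energy between the minima at the two ends of the path at M06-2X/def2-TZVP//B3LYP-D3(BJ)/def2-SVP in the gas phase that comes to 58.7 kcal/mol.

B: How high is the climb?

A: The computed path has a barrier in electronic energy above the minimum at the reactant end of the path at M06-2X/def2-TZVP//B3LYP-D3(BJ)/def2-SVP in the gas phase that comes to 81.6 kcal/mol. For this height, the blind forecast of 62.0 kcal/mol for the barrier in electronic energy above the minimum at the reactant end of the path at M06-2X/def2-TZVP//B3LYP-D3(BJ)/def2-SVP in the gas phase lies 19.6 kcal/mol under the calculated value.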